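Notes to self on the fragmentation of `C[CH:8](C)[CH2:4][N:2]([NH2:6])[CH:7]=O`. On seeing the structures, the forecaster thought of a hydrogen shift coupled to a fragmentation, something like a retro-ene step. To the forecaster the catch was the ring: it reasoned that H6, N6, N2, C4 and C8 would make only a five-membered arrangement. The hydrogen would then have to cross from nitrogen to carbon through a bent geometry, and that should cost energy.

What the drawing says, for my own orientation. The whole step is `C[CH:8](C)[CH2:4][N:2]([CH:7]=O)[NH2:6]>>[H]/[N:6]=[N+:2](\[CH:7]=O)[CH2-:4].C[CH2:8]C`. H6 starts on N6, the terminal amino nitrogen. C8 is the branched carbon of the isobutyl group, and it is joined to C4, the methylene carbon on N2. N2 also carries the formyl carbon C7. In the step N6-H6 breaks, C8-C4 breaks, and C8-H6 forms. The isobutyl carbon C8 leaves with its two methyl groups and H6 as `CCC`. What remains is `[H]/[N:6]=[N+:2](/[CH2-:4])[CH:7]=O`, drawn with a formal negative charge on C4 and a formal positive charge on N2, and with N2-N6 drawn as a double bond.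

Back to the forecast. The forecaster judged the charge-separated product to be a poor place to end up, and it reasoned that the formyl group would do little to relieve this in the gas phase. It argued that the bonds given up should outweigh the bonds won back. From an unfavourable product and an awkward ring the forecaster concluded that the barrier should be very high. The forecaster inferred from the same argument that the transition state would be late. It pictured C8-C4 as largely broken at the saddle point, with the hydrogen expected closer to carbon than to nitrogen. Both partial bonds to H6 should still be stretched there, and in its reasoning the forecaster expected the distance to C8 to be the shorter of the two, although its numerical forecasts made that distance slightly the longer.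

Now the calculation, geometry to begin with. In the reactant minimum the optimised structure has N6-H6 at 1.02 Å at the reactant end of the path and C8-C4 at 1.54 Å. At the saddle point the transferring hydrogen sits between its two partners, and the new bond shows up as C8-H6 at 1.47 Å at the transition state. On that distance, the forecast of 1.38 Å for C8-H6 came out 0.09 Å too short, which counts as a hit. For reference, the finished propane has C8-H6 at 1.10 Å at the product end of the path. The old bond to nitrogen appears as N6-H6 at 1.24 Å at the transition state. The forecast of 1.36 Å for N6-H6 came out 0.12 Å too long, which counts as a hit. However, the guess that the hydrogen would sit closer to carbon than to nitrogen does not hold. The carbon-carbon separation is the third length to note, with C8-C4 at 2.65 Å.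

The vibration at the saddle point tells what moves there. The structure has a single imaginary frequency of 1327i cm-1. Within that mode, C8-H6 makes up 54% of the stretching of the three forming and breaking bonds in the imaginary mode, N6-H6 makes up 46% of the stretching of the three forming and breaking bonds in the imaginary mode, and C8-C4 makes up 0% of the stretching of the three forming and breaking bonds in the imaginary mode.

Next the energy. A convention to fix for these notes: energies are given in electronic energy at M06-2X/def2-TZVP//B3LYP-D3(BJ)/def2-SVP in the gas phase, unless something else is named, and a barrier is counted from the minimum at the reactant end of the path. The reaction energy comes out as a reaction energy in electronic energy between the minima at the two ends of the path at M06-2X/def2-TZVP//B3LYP-D3(BJ)/def2-SVP in the gas phase that comes to 54.9 kcal/mol. For the climb, the computed result is a barrier in electronic energy above the minimum at the reactant end of the path at M06-2X/def2-TZVP//B3LYP-D3(BJ)/def2-SVP in the gas phase that comes to 91.9 kcal/mol. Set against this number, the blind forecast of 68.0 kcal/mol for the barrier in electronic energy above the minimum at the reactant end of the path at M06-2X/def2-TZVP//B3LYP-D3(BJ)/def2-SVP in the gas phase came out 23.9 kcal/mol too low.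

Last question: how far have the bonds come at the saddle point? Definitions for this part: the charges are IAO charges and the bond orders are of Wiberg's kind, in the IAO basis, at B3LYP-D3(BJ)/def2-SVP. The two bonds to H6 appear as C8-H6 with a bond order of 0.39 at the transition state and N6-H6 with a bond order of 0.53. The carbon-carbon bond appears as C8-C4 with a bond order of 0.32. Expressed as progress, C8-H6 has made 41% of its change in bond order, N6-H6 has made 43% of its change in bond order, and C8-C4 has made 68% of its change in bond order. Also worth writing down: at the transition state, C8-C4 is further along than C8-H6, and at the transition state, C8-C4 is further along than N6-H6. Around N2 the saddle point has C4-N2 with a bond order of 1.30 at the transition state, N2-N6 with a bond order of 1.14 and N2-C7 with a bond order of 1.04. As for the course of the path, the path runs in one stage. The charge on the receiving carbon goes from C8 with a charge of -0.09 e at the reactant end of the path to C8 with a charge of -0.25 e at the transition state. The methylene carbon goes from C4 with a charge of -0.12 e at the reactant end of the path to C4 with a charge of -0.24 e at the transition state. Averaged over the bonds, the three forming and breaking bonds have made 51% of their change in bond order on average. Regarding the position of the saddle point along the path, the blind forecast that the transition state would be late does not hold: the transition state is central.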